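`Fc1c(F)c(F)c([N:3]=[N+:2]=[N-:8])c(F)c1F.CO[C:6](C)=[CH2:4]`

On one side stands an azide chain of three nitrogens, N3, N2 and N8. The end atom N3 carries a benzene ring with five fluorine atoms, and N8 at the other end carries nothing. On the other side stands the double bond between C6 and C4. C6 carries a methoxy group and a methyl group, and C4 is a methylene end with two hydrogens.

The step as drawn is `Fc1c(F)c(F)c([N:3]=[N+:2]=[N-:8])c(F)c1F.CO[C:6](C)=[CH2:4]>>CO[C@@:6]1(C)[N:3](c2c(F)c(F)c(F)c(F)c2F)[N:2]=[N:8][CH2:4]1`

The step drawn here, read from left to right, is a 1,3-dipolar cycloaddition of an azide to an alkene.

Which bonds change? Two bonds form: N3-C6 and N8-C4. N3-N2 drops to a single bond, and C6-C4 drops to a single bond. The product is a ring of five atoms, in which N2 and N8 are joined by a double bond and C6 still bears its methoxy and methyl groups.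

How high is the saddle point on the way to that ring? One saddle point can be quoted as several numbers, so the convention comes ahead of the value. For what follows, the setting, unless another is named: electronic energy, ωB97M-V/def2-TZVP//B3LYP-D3(BJ)/def2-SVP, the gas phase, with a barrier measured from the separated molecules. The calculation arrives at a barrier of 16.7 kcal/mol at ωB97M-V/def2-TZVP//B3LYP-D3(BJ)/def2-SVP in the gas phase, in electronic energy, above the separated molecules.

Does that value stay put when the structures stay and the method of the energy changes? Level after level on the same structures (the saddle point and the minima on both sides, from B3LYP-D3(BJ)/def2-SVP), the barrier in electronic energy above the separated molecules in the gas phase reads 9.2 kcal/mol at B3LYP-D3(BJ)/def2-SVP, 13.8 kcal/mol at B3LYP-D3(BJ)/def2-TZVP, 13.3 kcal/mol at M06-2X/6-31G(d) and 16.7 kcal/mol at ωB97M-V/def2-TZVP. Take the gaps one at a time, beginning with the second entry of that row: with B3LYP-D3(BJ)/def2-SVP as the reference, B3LYP-D3(BJ)/def2-TZVP//B3LYP-D3(BJ)/def2-SVP gives a barrier, counted from the separated molecules, that is 4.6 kcal/mol higher, in electronic energy in the gas phase. Next comes the third entry: with B3LYP-D3(BJ)/def2-SVP as the reference, M06-2X/6-31G(d)//B3LYP-D3(BJ)/def2-SVP gives a barrier, counted from the separated molecules, that is 4.1 kcal/mol higher, in electronic energy in the gas phase.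

What happens to the barrier when a continuum surrounds the molecules? The calculation tries two solvents, each with two models. For the first solvent, at B3LYP-D3(BJ)/def2-SVP, in electronic energy, a conductor-like polarizable continuum model of toluene in place of the gas phase moves the barrier, counted from the separated molecules, by 0.4 kcal/mol: the two values count as about the same. With its second model, at B3LYP-D3(BJ)/def2-SVP, in electronic energy, the SMD (solvation model based on density) continuum model of toluene in place of the gas phase lowers the barrier, counted from the separated molecules, by 1.1 kcal/mol. For the other solvent, at B3LYP-D3(BJ)/def2-SVP, in electronic energy, a conductor-like polarizable continuum model of acetonitrile in place of the gas phase moves the barrier, counted from the separated molecules, by 0.6 kcal/mol: the two values count as about the same. With the second model once again, at B3LYP-D3(BJ)/def2-SVP, in electronic energy, the SMD (solvation model based on density) continuum model of acetonitrile in place of the gas phase lowers the barrier, counted from the separated molecules, by 1.1 kcal/mol.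

Where does the step lead, once the ring has closed? The path ends with a reaction energy of -15.7 kcal/mol at B3LYP-D3(BJ)/def2-SVP in the gas phase, in electronic energy, between the minima at the two ends of the path. The ring closure comes with a reaction energy of -22.0 kcal/mol at ωB97M-V/def2-TZVP//B3LYP-D3(BJ)/def2-SVP in the gas phase, in electronic energy, between the minima at the two ends of the path.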